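`[CH2:9]=[CH:1][CH:4]=[CH2:6].CO[C:2]1=[CH:8]CCC1=O`

Look at the ring of six reacting atoms at the saddle point: C9, C1, C4 and C6 from the diene `C=CC=C`, C8 and C2 from its partner `COC1=CCCC1=O`. You can trace it in the labelled reaction, `[CH2:9]=[CH:1][CH:4]=[CH2:6].CO[C:2]1=[CH:8]CCC1=O>>CO[C@:2]12C(=O)CC[C@H:8]1[CH2:6][CH:4]=[CH:1][CH2:9]2`. What must happen inside it? Two new bonds close the ring: C9-C2 forms and C6-C8 forms. Read the drawn structures for the other four atoms' bonds. C9-C1 drops to a single bond, and so does C4-C6. C2-C8 drops to a single bond as well. C1-C4 rises to a double bond. C2 carries the methoxy group and sits next to the ketone carbon of a five-membered ring. The approach that was located is the exo one, and the product is `CO[C@@]12CC=CC[C@@H]1CCC2=O`.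

The saddle point and the minima on both sides were optimised at B3LYP-D3(BJ)/def2-SVP; all other levels here are single points on those structures. How high is the climb, and how does the figure depend on the level that is named with it? Before any energy you need the convention: barriers are counted from the separated molecules; unless something else is named they are given in electronic energy, in the gas phase, at B3LYP-D3(BJ)/def2-SVP. At the geometry's own level the calculation finds a barrier in electronic energy above the separated molecules at B3LYP-D3(BJ)/def2-SVP in the gas phase that comes to 13.0 kcal/mol, and the step ends with a -37.5 kcal/mol reaction energy in electronic energy between the separate, relaxed molecules of the two sides at B3LYP-D3(BJ)/def2-SVP in the gas phase.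

Now take the other levels one by one, beginning with those nearest in name. With the other small basis set you get a barrier in electronic energy above the separated molecules at B3LYP-D3(BJ)/6-31G(d)//B3LYP-D3(BJ)/def2-SVP in the gas phase that comes to 13.2 kcal/mol. As for the shift, in electronic energy in the gas phase, the change from B3LYP-D3(BJ)/def2-SVP to B3LYP-D3(BJ)/6-31G(d)//B3LYP-D3(BJ)/def2-SVP moves the barrier, counted from the separated molecules, by 0.2 kcal/mol, which counts as about the same. What about the level whose name has no dispersion term? There the result is a barrier in electronic energy above the separated molecules at B3LYP/6-31G(d)//B3LYP-D3(BJ)/def2-SVP in the gas phase that comes to 24.2 kcal/mol. Against the starting level, in electronic energy in the gas phase, the change from B3LYP-D3(BJ)/def2-SVP to B3LYP/6-31G(d)//B3LYP-D3(BJ)/def2-SVP raises the barrier, counted from the separated molecules, by 11.2 kcal/mol. Next come the two remaining levels. One of them yields a barrier in electronic energy above the separated molecules at ωB97X-D/6-311+G(d,p)//B3LYP-D3(BJ)/def2-SVP in the gas phase that comes to 19.9 kcal/mol, and in electronic energy in the gas phase, the change from B3LYP-D3(BJ)/def2-SVP to ωB97X-D/6-311+G(d,p)//B3LYP-D3(BJ)/def2-SVP raises the barrier, counted from the separated molecules, by 6.8 kcal/mol. The other returns a barrier in electronic energy above the separated molecules at ωB97M-V/def2-TZVP//B3LYP-D3(BJ)/def2-SVP in the gas phase that comes to 21.7 kcal/mol. For this one, in electronic energy in the gas phase, the change from B3LYP-D3(BJ)/def2-SVP to ωB97M-V/def2-TZVP//B3LYP-D3(BJ)/def2-SVP raises the barrier, counted from the separated molecules, by 8.6 kcal/mol.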